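`Cc1c([C:5](C)=[O:7])nnc2c(C(N)=O)ncn12.[FeH2:3]<-1<-2(<-[C-]#[O+])<-[P:6](C)(C)CC[NH:4]1CC[P:8]2(C)C`

First, what carries over: the fused ring of six and five atoms, with its methyl and amide groups, appears on both sides of this step, and H3a remains bonded to Fe3 throughout. Here is the whole step: `Cc1c([C:5](C)=[O:7])nnc2c(C(N)=O)ncn12.[FeH2:3]<-1<-2(<-[C-]#[O+])<-[P:6](C)(C)CC[NH:4]1CC[P:8]2(C)C>>Cc1c([C@@H:5](C)[O-:7])nnc2c(C(N)=O)ncn12.[FeH+:3]<-1<-2(<-[NH:4](CC[P:8]1(C)C)CC[P:6]2(C)C)<-[C-]#[O+]`. What happens here is the shift of a hydride from a pincer complex of iron to a carbonyl group, as far as the ion pair. In the drawing C5-H3b forms, and Fe3-H3b breaks. Both geometries and energies come from the neural network potential OrbMol v2. Now, reading the metal off the drawing: the ligands on Fe3 at the start include carbon monoxide and an amine pincer with two dimethylphosphino arms. Fe3 also carries H3b and H3a, and P6, P8 and N4 are the atoms of the pincer bonded to it. Arrows in the drawing mark ligands that give both electrons of the bond. On the substrate, C5 holds a methyl group and O7 and is bonded to the six-membered ring, which has two adjacent ring nitrogens. The two molecules make up one complex at the start, and the complex was taken as a singlet throughout.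

The forecaster saw the drawing, the kind of step, the method and a note on the starting form, but no number. The forecaster read Fe3 as a neutral, electron-rich centre with six ligands, took the two hydrides to lie opposite each other, and judged H3b strongly hydridic, helped by well-donating phosphino arms with little bulk and a carbon monoxide that withdrew only modestly. It saw the ketone as strongly activated, with C5 attached to an electron-poor, nitrogen-rich fused ring that also helped carry the growing charge on O7. It pictured H4 holding O7 by a hydrogen bond, keeping the substrate outside the ligand set of the metal and easing the separation of charge, and together these features pointed to a low barrier even in the gas phase. For the product it drew a five-coordinate iron cation paired with the alkoxide, where the lost covalent bond and the separated charge were offset by Coulomb attraction, a tight contact from H4 to O7 and the electron-withdrawing ring, which made the step modestly downhill. The forecaster reasoned that a mildly downhill step with a reactive hydride pointed to an early saddle point, with the iron-hydride bond stretched only a little and the new carbon-hydrogen contact still long.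

How far has the hydride travelled at the top? At the transition state C5-H3b measures 1.68 Å, and the guess for C5-H3b at the transition state, 1.70 Å, turned out 0.02 Å too long. At the saddle point Fe3-H3b is 1.66 Å, and the guess of 1.62 Å for Fe3-H3b in the transition state was 0.04 Å too short. O7···H4 reads 1.81 Å at the saddle, and N4-H4 comes to 1.03 Å at the transition state. At the saddle point O7-C5 measures 1.25 Å. For the metal's remaining ligands: at the transition state Fe3-N4 reads 2.07 Å, and Fe3-P6 comes to 2.18 Å at the transition state. Fe3-P8 measures 2.18 Å at the transition state, and Fe3-H3a is 1.54 Å in the transition structure. Bond lengths at the start and the end are left out, as too few were checked. H4 stays on N4, and at the end it holds O7 in an ion pair, and its own move was not followed. At the end H3b still bridges to Fe3, although the drawing gives no bond.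

OrbMol v2 was fitted to ωB97M-V/def2-TZVPD; a small network taught at that level on similar steps corrected the electronic energies. Zero-point energy is left out of the electronic energies, while a hydrogen moves in this step. Counting starts at the first minimum, with gas-phase electronic energy. The step crosses a 5.9 kcal/mol barrier. The start is one located arrangement of the partners, in one conformer, which need not be the lowest. The guess of 8.0 kcal/mol for the barrier turned out 2.1 kcal/mol too high. The end lies 2.8 kcal/mol below the start, and on end minus start the forecaster offered -4.0 kcal/mol, which is 1.2 kcal/mol too low.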